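The forecaster thought at once of carbon dioxide: this six-membered ring should give it up and leave a conjugated diene behind.

What do the structures fix? The reactant is `O=[C:4]1[O:5][CH2:2][CH:9]=[CH:1][C@H:7]1C1CCC1`. Its carbonyl carbon C4 is joined to O5 and to C7, O5 is joined to C2, and C7 carries the cyclobutyl group. Two bonds break, C7-C4 and C2-O5. C7-C1 and C9-C2 each rise to a double bond, O5-C4 rises to a double bond, and C1-C9 drops to a single bond. What leaves is `O=C=O`, and what stays behind is `C=C/C=C/C1CCC1`.

How high should the barrier be? The forecaster reasoned that two sigma bonds must be stretched before the ring gains any delocalization, and that this stretching should set the barrier. It thought the cyclobutyl group might weakly stabilize radical or cationic character on C7, which should take a little off the barrier.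

Which bond should stretch further? The forecaster argued that C2-O5 should be the weaker bond, since it is polarized toward oxygen and has an ester oxygen to leave. It expected the carbon-carbon bond C7-C4 to lag slightly.

Where on the path should the transition state lie? Both bonds should stand beyond their reactant lengths yet short of separation, with the carbon dioxide fragment still bent, so the transition state should be central.

How high is the climb? The level is B3LYP-D3(BJ)/def2-SVP in the gas phase and the energies are given in free energy (harmonic, 1 M), unless something else is named; a barrier is counted from the minimum at the reactant end of the path. The calculation gives the fragmentation a barrier of 36.9 kcal/mol in free energy (harmonic, 1 M) above the minimum at the reactant end of the path at B3LYP-D3(BJ)/def2-SVP in the gas phase. The blind forecast of 36.0 kcal/mol for the barrier in free energy (harmonic, 1 M) above the minimum at the reactant end of the path at B3LYP-D3(BJ)/def2-SVP in the gas phase lies 0.9 kcal/mol under the calculated value and counts as a hit.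

And the two ends of the path? The step comes out with a -8.4 kcal/mol reaction energy in free energy (harmonic, 1 M) between the minima at the two ends of the path at B3LYP-D3(BJ)/def2-SVP in the gas phase.

What kind of point stands at the top of the climb? The optimised structure has a single imaginary frequency of 580i cm-1, and the path runs in one stage. C7-C4 makes up 60% of the stretching of the two breaking bonds in the imaginary mode, and C2-O5 makes up 40% of the stretching of the two breaking bonds in the imaginary mode.

How long is the carbon-carbon bond at that point? The path holds a C7-C4 distance of 1.53 Å at the reactant end of the path and a C7-C4 distance of 1.81 Å at the transition state. The forecast of 2.15 Å for C7-C4 is 0.34 Å longer than the calculated value.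

The carbon-oxygen bond comes up next. Its two values are a C2-O5 distance of 1.43 Å at the reactant end of the path and a C2-O5 distance of 2.14 Å at the transition state. The forecast of 2.25 Å for C2-O5 is 0.11 Å longer than the calculated value and counts as a hit.

Two measures enter now: by bond order is meant the Wiberg bond order in the IAO basis, by charge the IAO charge. What has happened to the bonds that only change order? The carbon dioxide unit has O5-C4 with a bond order of 1.52 at the transition state. The carbon chain has C7-C1 with a bond order of 1.29, C9-C2 with a bond order of 1.49 and C1-C9 with a bond order of 1.43.

How far have the two breaking bonds come? The saddle point has C7-C4 with a bond order of 0.58 and C2-O5 with a bond order of 0.30. C7-C4 has made 39% of its change in bond order, and C2-O5 has made 67% of its change in bond order. C2-O5 is further along than C7-C4 at the transition state. The pair shows a synchronicity of 0.74 at the transition state. On average the two breaking bonds stand at 53% of their change in bond order at the transition state. The blind forecast that the transition state would be central holds: the transition state is central.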